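`CC(C)C/[CH:3]=[CH:7]/[CH2:4][SiH3:9]>>CC(C)C[C@@H:3]([CH:7]=[CH2:4])[SiH3:9]`

`FC(F)(F)c1ccc(/[CH:3]=[CH:7]/[CH2:4][SiH3:9])cc1>>FC(F)(F)c1ccc([C@@H:3]([CH:7]=[CH2:4])[SiH3:9])cc1`

Taken from left to right as drawn, the one reaction is a 1,3-silyl shift of an allylsilane and so is the other.

Same in both reactions: a three-carbon chain C3, C7, C4 and a silyl group with its silicon, Si9, labelled alike in each. On the left-hand side of each reaction, Si9 stands on C4, a methylene carbon, and the double bond lies between C7 and C3, drawn trans. On the right-hand side, C4 is a terminal methylene carbon doubly bonded to C7, and C3 is a saturated carbon carrying Si9, C7 and the varied group, drawn with a defined configuration.

The bond changes, told once for both: Si9-C3 forms and Si9-C4 breaks. C4-C7 rises to a double bond, and C7-C3 drops to a single bond.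

Now the one change between members. The isobutyl member has an isobutyl group on C3, joined through that group's methylene carbon. The 4-(trifluoromethyl)phenyl member has a benzene ring there, joined through a ring carbon, with the trifluoromethyl group para to that carbon. On each side of each reaction the varied group stands directly on C3, an atom whose bonds change; the trifluoromethyl group lies further off, on the ring.

One definition serves both members: right-hand side less left-hand side, taken between the reactant and the product, each at its lowest located minimum; neither kind of energy has structures of its own: structures and harmonic frequencies are those of B3LYP-D3(BJ)/def2-SVP; lower means further towards the negative; at 1.0 kcal/mol or less apart, two reaction energies are too close to call; the reaction energies compared come from the single level B3LYP-D3(BJ)/def2-SVP, for the gas phase; a molecule's zero-point-corrected energy takes in, beside the electronic energy, the energy that its harmonic vibrations keep at absolute zero.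

For the reaction energy in electronic energy the calculation returns 3.6 kcal/mol for the isobutyl member and 6.5 kcal/mol for the 4-(trifluoromethyl)phenyl member: a difference of 2.9 kcal/mol, and the isobutyl member lies lower.

In the zero-point-corrected energy the reaction energy of the isobutyl member is 3.7 kcal/mol and that of the 4-(trifluoromethyl)phenyl member 6.3 kcal/mol: the isobutyl member is lower in reaction energy by 2.6 kcal/mol.

The 4-(trifluoromethyl)phenyl member's reaction energy less the isobutyl member's equals the energy of an exchange on paper, in which the 4-(trifluoromethyl)phenyl member's reaction runs forwards and the isobutyl member's backwards.

Between electronic energy and the zero-point-corrected energy the shifts in reaction energy are +0.1 kcal/mol for the isobutyl member, -0.2 kcal/mol for the 4-(trifluoromethyl)phenyl member; the difference between the two changes by 0.3 kcal/mol, from +2.9 kcal/mol to +2.6 kcal/mol.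

For 241 pairs from 183 reactions of the class, the median sizes are 0.2 kcal/mol for the shift of a reaction energy and 0.2 kcal/mol for the change of a difference; in eight pairs out of ten the change stays at 0.3 kcal/mol or less; of 133 pairs with a lower member in electronic energy, that member is still the lower in the zero-point-corrected energy in 120, the other one in none, and the call is too close in 13; this pair was itself counted.

Looking ahead to the next pair of this class, take the difference in the zero-point-corrected energy to be its value in electronic energy: within 0.3 kcal/mol of that value eight times out of ten; of the 133 ranked pairs the ranking survives in 120; single reaction energies are shifted no more than differences in this class: 0.2 kcal/mol against 0.2 kcal/mol in the median; the counts compare one setting with the other and give no verdict on the harmonic treatment.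

The rule, applied to this pair, misses by 0.3 kcal/mol, within the 0.3 kcal/mol allowed; the isobutyl member stays the lower member, in electronic energy and in the zero-point-corrected energy.

How often such an estimate holds was counted on some computed cases of the class; for further cases it may hold less often.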